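`CCOC(=O)[CH2:8][c:3]1[n:5][o:4][c:2](=O)[o:6]1>>CCOC(=O)[CH2:8][N:5]=[C:3]=[O:6].O=[C:2]=[O:4]`

`CCC(=O)[CH2:8][c:3]1[n:5][o:4][c:2](=O)[o:6]1>>CCC(=O)[CH2:8][N:5]=[C:3]=[O:6].O=[C:2]=[O:4]`

As drawn, from left to right, either reaction is a loss of carbon dioxide from a dioxazolone to an isocyanate (the Lossen type).

Same in both reactions: a five-membered dioxazolone ring with a methylene group attached to it. Going round the ring, the atoms are C3, N5, O4, C2 and O6, and O6 closes back onto C3. C2 carries an exocyclic carbonyl oxygen, and C3 carries the methylene carbon C8. The drawn changes are shared by the ethoxycarbonyl member and the propanoyl member: C8-N5 forms, while C8-C3, N5-O4 and C2-O6 break. So C8 ends up on N5 in place of C3, and the ring opens. C3-O6 rises to a double bond, and so does O4-C2. The products are an isocyanate, in which C8 is attached to the N5, C3, O6 unit, and carbon dioxide, made up of C2, O4 and the exocyclic oxygen. The one group that changes sits directly on C8, an atom at which a bond forms and a bond breaks. It is attached to C8 through its carbonyl carbon. In the ethoxycarbonyl member that carbon bears an ethoxy group; in the propanoyl member it bears an ethyl group. Every bond inside the group is drawn alike on both sides.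

For either member a barrier is the height above the reactant at its lowest located minimum; the numbers compared are barriers at B3LYP-D3(BJ)/def2-SVP in the gas phase; each structure is optimised at B3LYP-D3(BJ)/def2-SVP, and the harmonic frequencies are computed on it at the same level; gaps of 1.0 kcal/mol or less are left uncalled; zero-point-corrected means that the zero-point energy of the harmonic vibrations is added to the electronic energy.

In electronic energy one finds a barrier of 39.5 kcal/mol for the ethoxycarbonyl member and of 37.8 kcal/mol for the propanoyl member; between the two lies a gap of 1.7 kcal/mol, the propanoyl member being the lower.

For the ethoxycarbonyl member the barrier in the zero-point-corrected energy is 36.3 kcal/mol, for the propanoyl member it is 34.7 kcal/mol: the two lie 1.6 kcal/mol apart, and the propanoyl member has the lower barrier.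

From electronic energy to the zero-point-corrected energy the ethoxycarbonyl member's barrier moves by -3.2 kcal/mol and the propanoyl member's by -3.1 kcal/mol; the gap between the two, counted as the propanoyl member's barrier less the ethoxycarbonyl member's, changes from -1.7 kcal/mol to -1.6 kcal/mol, by 0.1 kcal/mol.

Over 269 counted pairs, made of 190 reactions of this class, barriers move by 3.2 kcal/mol in the median, gaps by 0.1 kcal/mol, each taken without its sign; in eight of ten pairs the gap moves by 0.1 kcal/mol at most; where the gap is called in electronic energy, in 63 pairs, the order holds in the zero-point-corrected energy in 55, turns in none and is too close to call in 8; this pair is among those counted.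

When a further pair of the class is taken up, the estimate of the gap in the zero-point-corrected energy is the gap in electronic energy, to within 0.1 kcal/mol in eight cases of ten; against a gap's 0.1 kcal/mol, a barrier's own median move is 3.2 kcal/mol: twice as much or more; these numbers are on the change of the kind of energy alone, not on how true the harmonic treatment is.

The gap of this pair moves by 0.1 kcal/mol, which lies within the 0.1 kcal/mol that covers eight cases of ten; the pair's order holds: the propanoyl member has the lower barrier in electronic energy and in the zero-point-corrected energy.

How often such an estimate holds was counted on some computed cases of the class; for further cases it may hold less often.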